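`C=C/[CH:7]=[N+:9](\C)[CH2-:5].CO[C:4]#[CH:2]>>C=C[C@@H:7]1[N:9](C)[CH2:5][C:4](OC)=[CH:2]1`

`C=C/[CH:7]=[N+:9](\C)[CH2-:5].c1cncc([C:4]#[CH:2])c1>>C=C[C@@H:7]1[N:9](C)[CH2:5][C:4](c2cccnc2)=[CH:2]1`

One class holds both reactions shown: taken from left to right as drawn, either one is a 1,3-dipolar cycloaddition of an azomethine ylide to an alkyne.

One group is changed between the two reactions, the one on C4: the methoxy member carries a methoxy group there, bonded through its oxygen, and the 3-pyridyl member carries a pyridine ring, bonded through a ring carbon with one ring carbon lying between it and the ring nitrogen. The left-hand side of each reaction holds two separate molecules. One is the same in both members: an open chain in which C7 is doubly bonded to N9, N9 bears a methyl group and is joined to C5, and a vinyl group stands on C7. N9 has a formal plus charge and the methylene carbon C5 a formal minus charge. The other molecule is a terminal alkyne, with the triple bond C2-C4 and a hydrogen on C2. The right-hand side of each reaction is one molecule with a five-membered ring of C7, N9, C5, C4 and C2, and it has no formal charges. Two bonds are new there, C7-C2 and C5-C4, and no bond is lost. C7-N9 drops to a single bond, and C2-C4 is a double bond on this side. C7 is a stereocentre here. The changed group stands on C4 on both sides, directly on an atom whose bonds change.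

Lower means further towards the negative; at 1.0 kcal/mol or less apart, two reaction energies are too close to call; the structures of reactants and products were optimised once, in the gas phase, and both media use them; what is compared throughout is the electronic reaction energy at B3LYP-D3(BJ)/def2-SVP; right-hand side less left-hand side, taken between the separate, relaxed molecules of the two sides: that is either member's reaction energy. The methoxy member's reaction energy in the gas phase amounts to -87.9 kcal/mol, the 3-pyridyl member's to -78.0 kcal/mol: the methoxy member is lower in reaction energy by 9.9 kcal/mol. For the reaction energy in a conductor-like polarizable continuum model of toluene the calculation returns -85.1 kcal/mol for the methoxy member and -75.9 kcal/mol for the 3-pyridyl member: a difference of 9.2 kcal/mol, and the methoxy member lies lower. On paper, the 3-pyridyl member's reaction forwards and the methoxy member's backwards add up to an exchange, whose energy is the 3-pyridyl member's reaction energy less the methoxy member's. As the medium changes, the methoxy member's reaction energy shifts by +2.8 kcal/mol, the 3-pyridyl member's by +2.1 kcal/mol; the difference reads +9.9 kcal/mol in the gas phase and +9.2 kcal/mol in the conductor-like model of toluene and so changes by 0.7 kcal/mol. In this class, where 545 pairs of 374 reactions are counted, signs aside, the median is 2.3 kcal/mol for a reaction energy's shift and 0.4 kcal/mol for a difference's change, and 0.8 kcal/mol bounds the change in eight pairs out of ten; of 468 pairs with a lower member in the gas phase, that member is still the lower in the conductor-like model of toluene in 462, the other one in none, and the call is too close in 6; this pair was itself counted. For one more pair from the class, the difference in the conductor-like model of toluene can be put equal to the one in the gas phase, a rule that is off by 0.8 kcal/mol or less eight times out of ten; in 462 of the 468 ranked pairs the lower member stays the same; for a single reaction energy the median shift is 2.3 kcal/mol, two times the difference's 0.4 kcal/mol or more; whether the continuum model is right in itself, these counts do not say. Carried over unchanged, this pair's difference would be off by 0.7 kcal/mol, within the 0.8 kcal/mol allowed; the methoxy member stays the lower member, in the gas phase and in the conductor-like model of toluene.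

How often such an estimate holds was counted on some computed cases of the class; for further cases it may hold less often.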